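`CN1[CH2:6][C:4](Oc2ccccc2)=[C:8](C)[CH2:5]1`

A: In the ring of the reactant, C6 and C5 both stand on the nitrogen, which carries a methyl group. C4, next to C6, carries a phenoxy group, C8, next to C5, carries a methyl group, and a double bond joins C4 to C8.

B: And the step as drawn?

A: It is `CN1[CH2:6][C:4](Oc2ccccc2)=[C:8](C)[CH2:5]1>>Cn1[cH:6][c:4](Oc2ccccc2)[c:8](C)[cH:5]1.[H][H]`. H6-C6 and C5-H5 break, and H6-H5 forms. As drawn, from left to right, this step is a loss of dihydrogen from a five-membered ring (a 1,4-elimination across the ring).

B: What would one expect from the structures alone?

A: The forecaster reasoned that the electrons would move around one closed cycle, so it expected a single cyclic transition state and no intermediate. The forecaster argued that the gain would lie in the ring becoming a pyrrole, but it thought that breaking two carbon-hydrogen bonds at once would cost a great deal. It expected a further cost in forcing the two hydrogens toward each other across the ring. It judged the phenoxy and methyl groups to be mild donors that would do little to the barrier.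

B: And the two carbon-hydrogen bonds against each other?

A: The forecaster reasoned that the two ring carbons would be close to equivalent, so it expected both bonds to break together while the new bond between the hydrogens formed. The forecaster pictured both bonds stretched and the hydrogens partly bonded at the transition state, so it expected that point to lie midway and the path to run in one stage.

B: Then on to the calculation.

A: What follows is electronic energy at B3LYP-D3(BJ)/def2-SVP in the gas phase wherever nothing else is named, with each barrier counted from the minimum at the reactant end of the path. Bond orders are Wiberg bond orders in the IAO basis.

B: Take H6-H5, H6-C6 and C5-H5. Where do they stand at the start of the stretch in which they change?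

A: 1% into the stretch of the path in which the bonds change, the electronic energy at B3LYP-D3(BJ)/def2-SVP in the gas phase stands at 19.1 kcal/mol above the minimum at the reactant end of the path; H6-H5 is 1.74 Å long (bond order 0.04), H6-C6 is 1.17 Å long (0.86), C5-H5 is 1.17 Å long (0.87).

B: Where does the transition state lie?

A: The transition state comes at 35% of the stretch of the path in which the bonds change. The blind forecast that the transition state would be central holds: judged by how far the bond changes have come, the transition state is central.

B: What do H6-H5, H6-C6 and C5-H5 look like at that point?

A: 35% into the stretch of the path in which the bonds change, the electronic energy at B3LYP-D3(BJ)/def2-SVP in the gas phase stands at 46.4 kcal/mol above the minimum at the reactant end of the path; H6-H5 is 1.12 Å long (bond order 0.40), H6-C6 is 1.52 Å long (0.47), C5-H5 is 1.50 Å long (0.48).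

B: How high is the barrier?

A: The calculation gives a barrier of 46.4 kcal/mol in electronic energy above the minimum at the reactant end of the path at B3LYP-D3(BJ)/def2-SVP in the gas phase. Beside it stands a barrier of 48.8 kcal/mol in electronic energy above the minimum at the reactant end of the path at ωB97M-V/def2-TZVP//B3LYP-D3(BJ)/def2-SVP in the gas phase. The blind forecast of 45.0 kcal/mol for the barrier in electronic energy above the minimum at the reactant end of the path at B3LYP-D3(BJ)/def2-SVP in the gas phase came out 1.4 kcal/mol too low, which counts as a hit.

B: Do H6-C6 and C5-H5 change together, or one after the other?

A: The blind forecast that the two bonds would change together along the path holds: along the path H6-C6 and C5-H5 change together. H6-C6 and C5-H5 are about equally far along at the transition state.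

B: And H6-H5 against those two?

A: Along the path H6-C6 and H6-H5 change together, and along the path C5-H5 and H6-H5 change together. H6-C6 reaches half of its change at 36% of the stretch of the path in which the bonds change, C5-H5 reaches half of its change at 37% of that stretch, and H6-H5 reaches half of its change at 41% of that stretch.

B: How many stages does the path have?

A: The blind forecast that the path would run in one stage holds: the path has a single stage.

B: And how do things stand toward the product end?

A: At 35% of the stretch of the path in which the bonds change the path is not yet at its end: the energy there lies 40.7 kcal/mol above the minimum at the product end of the path. The step carries a 5.7 kcal/mol reaction energy in electronic energy between the minima at the two ends of the path at B3LYP-D3(BJ)/def2-SVP in the gas phase.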